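`[CH3:6][OH:8].FC[CH:5]=[O:1]>>[CH2:6]=[O:8].FC[CH2:5][OH:1]` and `[CH3:6][OH:8].Clc1cccc(C[CH:5]=[O:1])c1>>[CH2:6]=[O:8].Clc1cccc(C[CH2:5][OH:1])c1`.

The pair shown is made of two reactions of a single class: from left to right as drawn, an uncatalysed transfer of two hydrogens from an alcohol to a carbonyl group each time.

The same small pair frames both reactions: methanol stands on the left-hand side and formaldehyde on the right-hand side, each time. In the fluoro member, methanol stands beside fluoroacetaldehyde, and the right-hand side holds fluoroethanol next to the formaldehyde. In the 3-chlorophenyl member, methanol stands beside the aldehyde that carries the 3-chlorophenyl group, and the right-hand side holds the primary alcohol with that group.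

The bond changes are the same in both, with the same labels. On the right-hand side, H6-C5 and H8-O1 are new bonds. H6-C6 and O8-H8 are gone. C6-O8 rises to a double bond, and C5-O1 drops to a single bond. C5 is the aldehyde carbon on the left-hand side and the alcohol carbon on the right-hand side.

One group is changed: fluoro in the first reaction, 3-chlorophenyl in the second. On both sides it sits on the unlabelled methylene carbon joined to C5. That puts it on no atom whose bonds change, but one carbon away from C5. The chlorine of the 3-chlorophenyl group lies out on the ring, meta to the chain.

Neither the level nor the medium changes: each number is a reaction energy at B3LYP-D3(BJ)/def2-SVP in the gas phase; a reaction energy is, for both members, the difference between the separate, relaxed molecules of the two sides, left-hand side subtracted from right-hand side; neither kind of energy has structures of its own: structures and harmonic frequencies are those of B3LYP-D3(BJ)/def2-SVP; lower means further towards the negative; at 1.0 kcal/mol or less apart, two reaction energies are too close to call; free energy is meant at 298.15 K, with each molecule as an ideal gas at 1 atm.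

In electronic energy the fluoro member shows a reaction energy of 0.1 kcal/mol, the 3-chlorophenyl member one of 2.5 kcal/mol; the difference comes to 2.4 kcal/mol, and the lower value belongs to the fluoro member.

In free energy the reaction energy of the fluoro member is 1.7 kcal/mol and that of the 3-chlorophenyl member 4.1 kcal/mol: a difference of 2.4 kcal/mol, and the fluoro member lies lower.

The difference, the 3-chlorophenyl member's reaction energy less the fluoro member's, is itself a reaction energy: that of a formal exchange, the 3-chlorophenyl member's reaction run forwards and the fluoro member's run backwards.

The fluoro member's reaction energy shifts by +1.6 kcal/mol between electronic energy and free energy; the 3-chlorophenyl member's shifts by +1.6 kcal/mol; the difference is +2.4 kcal/mol both times: unchanged to the tenth.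

For this class the count runs over 242 pairs, which draw on 215 reactions: 0.4 kcal/mol is the median size of a difference's change, 0.9 kcal/mol that of a reaction energy's shift; in eight pairs out of ten the change is 0.9 kcal/mol or less; 153 pairs can be ranked in electronic energy, and in free energy the ranking is unchanged in 142, reversed in none and lost, as too close, in 11; this pair was itself counted.

Given a further pair from this class, the difference in electronic energy is kept as the estimate in free energy, with 0.9 kcal/mol either way covering eight cases out of ten; in 142 of the 153 ranked pairs the lower member stays the same; single reaction energies are shifted at least twice as much, 0.9 kcal/mol against 0.4 kcal/mol in the median; whether the harmonic treatment is right in itself, these counts do not say.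

In this pair the difference is the same to the tenth at both settings, within the rule's 0.9 kcal/mol; and the fluoro member keeps the lower reaction energy from electronic energy to free energy.

How often such an estimate holds was counted on some computed cases of the class; for further cases it may hold less often.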